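A: Look at the groups around the reacting atoms in `COC(=O)C[C:6]1=[C:9](C(=O)OC)[C@H:3]2O[C@@H:7]1[CH:8]=[CH:4]2>>COC(=O)C[c:6]1[c:9](C(=O)OC)[cH:3]o[cH:7]1.[CH:4]#[CH:8]`. C9 holds an ester group. C6 holds a methylene that carries another ester group, and C6 and C9 share the ring double bond. C3 and C7 are the bridgehead carbons, joined through the ring oxygen. C4 and C8 carry only hydrogen beside their double bond.

B: Which bonds go?

A: C3-C4 and C7-C8 break. As drawn, from left to right, this step is a retro-Diels-Alder loss of an alkyne from a 7-oxanorbornadiene to a furan. The two sides are then `COC(=O)C[c:6]1[cH:7]o[cH:3][c:9]1C(=O)OC` and `C#C`. In a Kekulé drawing of the furan, C3-C9 and C6-C7 rise to double bonds, and C9-C6 drops to a single bond, while C4-C8 rises to a triple bond in the acetylene.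

B: What would one expect from the structures alone?

A: The forecaster reasoned that the new furan ring would roughly pay for the acetylene and the two lost single bonds. It concluded that the products would lie above the reactant in electronic energy. The forecaster reasoned that a bridged ether of this type should pass through a late transition state. The forecaster guessed a figure for the bare electronic barrier from that picture.

B: So how high is the climb?

A: Unless something else is named, an energy here is an electronic energy at ωB97M-V/def2-TZVP on geometries from B3LYP-D3(BJ)/def2-SVP in the gas phase, and a barrier is counted from the reactant at its lowest located minimum. The calculation gives a barrier of 42.2 kcal/mol in electronic energy above the reactant at its lowest located minimum at ωB97M-V/def2-TZVP//B3LYP-D3(BJ)/def2-SVP in the gas phase. The blind forecast of 34.0 kcal/mol for the barrier in electronic energy above the reactant at its lowest located minimum at ωB97M-V/def2-TZVP//B3LYP-D3(BJ)/def2-SVP in the gas phase was 8.2 kcal/mol too low.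

B: What comes next?

A: The next kind of energy brings a barrier of 39.3 kcal/mol in electronic energy with zero-point energy above the reactant at its lowest located minimum at ωB97M-V/def2-TZVP//B3LYP-D3(BJ)/def2-SVP in the gas phase.

B: And enthalpy?

A: The enthalpy of activation is the heat content of the saddle point minus that of the reactant. That kind of energy comes out as a barrier of 39.8 kcal/mol in enthalpy above the reactant at its lowest located minimum at ωB97M-V/def2-TZVP//B3LYP-D3(BJ)/def2-SVP in the gas phase.

B: Free energy?

A: The harmonic treatment has a barrier of 39.4 kcal/mol in free energy (harmonic, 1 atm) above the reactant at its lowest located minimum at ωB97M-V/def2-TZVP//B3LYP-D3(BJ)/def2-SVP in the gas phase. Treating the low modes gives a barrier of 39.2 kcal/mol in free energy (low modes after Grimme, 1 atm) above the reactant at its lowest located minimum at ωB97M-V/def2-TZVP//B3LYP-D3(BJ)/def2-SVP in the gas phase. The molar standard state then brings a barrier of 39.2 kcal/mol in free energy (low modes after Grimme, 1 M) above the reactant at its lowest located minimum at ωB97M-V/def2-TZVP//B3LYP-D3(BJ)/def2-SVP in the gas phase.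

B: Same structures, other functionals?

A: Keeping the structures of the saddle point and of the minima on both sides as B3LYP-D3(BJ)/def2-SVP gave them, the barrier in electronic energy above the reactant at its lowest located minimum in the gas phase is 37.1 kcal/mol at B3LYP-D3(BJ)/def2-SVP, 42.6 kcal/mol at B3LYP/6-31G(d), 38.7 kcal/mol at M06-2X/def2-TZVP, 43.1 kcal/mol at PBE0-D3(BJ)/def2-SVP and 42.2 kcal/mol at ωB97M-V/def2-TZVP.

B: What does a continuum around the molecule do?

A: Going from the gas phase to the SMD (solvation model based on density) continuum model of toluene at B3LYP-D3(BJ)/def2-SVP, in electronic energy, raises the barrier, counted from the reactant at its lowest located minimum, by 1.1 kcal/mol.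

B: Where does the step lead?

A: The path ends with a 14.1 kcal/mol reaction energy in electronic energy between the minima at the two ends of the path at ωB97M-V/def2-TZVP//B3LYP-D3(BJ)/def2-SVP in the gas phase. The separated products show a 17.8 kcal/mol reaction energy in electronic energy between the separate, relaxed molecules of the two sides at ωB97M-V/def2-TZVP//B3LYP-D3(BJ)/def2-SVP in the gas phase. The blind forecast of 6.0 kcal/mol for the reaction energy in electronic energy between the separate, relaxed molecules of the two sides at ωB97M-V/def2-TZVP//B3LYP-D3(BJ)/def2-SVP in the gas phase was 11.8 kcal/mol too low.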